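`O=[N+]([O-])[C:2](=[CH2:7])[CH2:3][CH2:8][C:1]([N+](=O)[O-])=[CH2:4]`

Six carbon atoms carry every change in this step: C7, C2, C3, C8, C1 and C4, which at the saddle point form a ring of six atoms in a chair shape. The reactant `O=[N+]([O-])[C:2](=[CH2:7])[CH2:3][CH2:8][C:1]([N+](=O)[O-])=[CH2:4]` has a nitro group on C2 and another on C1; each of these two carbons holds a terminal methylene group, C7 and C4, and the two inner methylene carbons C3 and C8 link the two parts of the chain. In the step, C7-C4 forms between the two terminal carbons and C3-C8 breaks. C2-C3 rises to a double bond and C8-C1 rises to a double bond, while C7-C2 drops to a single bond and C1-C4 drops to a single bond. The product `O=[N+]([O-])[C:2]([CH2:7][CH2:4][C:1]([N+](=O)[O-])=[CH2:8])=[CH2:3]` is the same molecule as the reactant with the roles of the carbon atoms exchanged. The saddle point and the minima on both sides were optimised at B3LYP-D3(BJ)/def2-SVP, and the two other levels considered are single points on those structures.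

How high is the barrier of this rearrangement, and by how much does the number differ among the three levels? A convention comes in front of the energies: unless something else is named, an energy here is an electronic energy at B3LYP-D3(BJ)/def2-SVP in the gas phase, and a barrier is counted from the reactant at its lowest located minimum. For the climb to the chair saddle point, keeping the structures of the saddle point and of the minima on both sides as B3LYP-D3(BJ)/def2-SVP gave them, the barrier in electronic energy above the reactant at its lowest located minimum in the gas phase is 22.9 kcal/mol at B3LYP-D3(BJ)/def2-SVP, 30.0 kcal/mol at ωB97M-V/def2-TZVP and 27.2 kcal/mol at ωB97X-D/6-311+G(d,p).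

The reaction energy of a step whose two sides are the same molecule is a separate matter. The geometry's own level yields a 0.0 kcal/mol reaction energy in electronic energy between the separate, relaxed molecules of the two sides at B3LYP-D3(BJ)/def2-SVP in the gas phase. The two single-point levels return a 0.0 kcal/mol reaction energy in electronic energy between the separate, relaxed molecules of the two sides at ωB97M-V/def2-TZVP//B3LYP-D3(BJ)/def2-SVP in the gas phase and a 0.0 kcal/mol reaction energy in electronic energy between the separate, relaxed molecules of the two sides at ωB97X-D/6-311+G(d,p)//B3LYP-D3(BJ)/def2-SVP in the gas phase.

What remains is the distance of each single-point barrier from that of the geometry's own level. For one of the two, set against B3LYP-D3(BJ)/def2-SVP, ωB97M-V/def2-TZVP//B3LYP-D3(BJ)/def2-SVP raises the barrier, counted from the reactant at its lowest located minimum, by 7.1 kcal/mol, both in electronic energy in the gas phase. For the other, set against B3LYP-D3(BJ)/def2-SVP, ωB97X-D/6-311+G(d,p)//B3LYP-D3(BJ)/def2-SVP raises the barrier, counted from the reactant at its lowest located minimum, by 4.3 kcal/mol, both in electronic energy in the gas phase.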